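`CCC(=O)C(C)(C)[C:7]#[CH:4].C[S:6][OH:2]>>CCC(=O)C(C)(C)/[CH:7]=[CH:4]/[S@:6](C)=[O:2]`

`CC(C)(c1cc(F)cc(F)c1)[C:7]#[CH:4].C[S:6][OH:2]>>CC(C)(c1cc(F)cc(F)c1)/[CH:7]=[CH:4]/[S@@:6](C)=[O:2]`

The pair shown is made of two reactions of a single class: each time, from left to right as drawn, a syn addition of a sulfenic acid to an alkyne over five centres, giving the vinyl sulfoxide.

The single change between the two structures is one group: the propanoyl member carries a propanoyl group where the 3,5-difluorophenyl member carries a 3,5-difluorophenyl group. The left-hand side of each reaction holds two molecules. One is the alkyne, with a C7-C4 triple bond; C4 is the end of the chain and bears its own hydrogen, and C7 is bonded to a carbon with two methyl groups and the varied group. The other is the sulfenic acid, with a methyl group on S6, S6 bonded to O2, and H2 on O2. The right-hand side of each reaction holds one molecule, the vinyl sulfoxide. In both members, two bonds stand on the right-hand side that are absent on the left-hand side: C7-H2 forms and C4-S6 forms. O2-H2 breaks. C7-C4 is drawn as a double bond on the right-hand side, and the sulfur-oxygen bond, single on the left-hand side, is drawn double there. On each side of each reaction the varied group stands further off from the atoms whose bonds change. Its attachment atom, the carbonyl carbon in the propanoyl member and a ring carbon in the 3,5-difluorophenyl member, is bonded to the carbon with the two methyl groups, and that carbon lies between the group and C7.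

Either member's reaction energy is a difference between the separate, relaxed molecules of the two sides: right-hand side less left-hand side; reactants and products keep their gas-phase structures, and the solvent model is applied to these in a single-point calculation; the level B3LYP-D3(BJ)/def2-SVP and electronic energy are common to the four reaction energies; a difference of 1.0 kcal/mol or less is too close to call; above that, the lower reaction energy is the more negative or less positive one.

In the gas phase the reaction energy of the propanoyl member is -25.5 kcal/mol and that of the 3,5-difluorophenyl member -26.4 kcal/mol; with a difference of 0.9 kcal/mol no lower member is named.

Taken in a conductor-like polarizable continuum model of acetonitrile, the reaction energy is -25.7 kcal/mol in the propanoyl member's case and -26.8 kcal/mol in the 3,5-difluorophenyl member's: the 3,5-difluorophenyl member is lower in reaction energy by 1.1 kcal/mol.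

On paper, the 3,5-difluorophenyl member's reaction forwards and the propanoyl member's backwards add up to an exchange, whose energy is the 3,5-difluorophenyl member's reaction energy less the propanoyl member's.

The step from the gas phase to the conductor-like model of acetonitrile changes the reaction energy of the propanoyl member by -0.2 kcal/mol and that of the 3,5-difluorophenyl member by -0.4 kcal/mol; the difference reads -0.9 kcal/mol in the gas phase and -1.1 kcal/mol in the conductor-like model of acetonitrile and so changes by 0.2 kcal/mol.

The count for this class covers 217 pairs built from 172 reactions: a pair's difference changes by a median of 0.5 kcal/mol, against 0.7 kcal/mol for a reaction energy alone, both as sizes; in eight pairs out of ten the change is 0.9 kcal/mol or less; 144 pairs can be ranked in the gas phase, and in the conductor-like model of acetonitrile the ranking is unchanged in 133, reversed in none and lost, as too close, in 11; the pairs counted for the class include this pair.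

Given a further pair from this class, the difference in the gas phase is kept as the estimate in the conductor-like model of acetonitrile, with 0.9 kcal/mol either way covering eight cases out of ten; the lower member stays the lower in 133 of 144 pairs that can be ranked; one reaction energy alone shifts by 0.7 kcal/mol in the median, more than the 0.5 kcal/mol of a difference but short of double; whether the continuum model is right in itself, these counts do not say.

Held against that rule, this pair's difference changes by 0.2 kcal/mol, within the rule's 0.9 kcal/mol; the call is too close in the gas phase; in the conductor-like model of acetonitrile the lower reaction energy belongs to the 3,5-difluorophenyl member.

How often such an estimate holds was counted on some computed cases of the class; for further cases it may hold less often.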